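`O=CC[C@:3]1([Cl:2])[N:5]=[N:7]1`

Nothing has to be made here between atoms that were apart, and two bonds have to break, C3-N5 and C3-N7: `O=CC[C@:3]1([Cl:2])[N:5]=[N:7]1>>O=CC[C:3][Cl:2].[N:5]#[N:7]`. As drawn, from left to right, this step is a loss of dinitrogen from a diazirine to a carbene.

Start on the left, with `O=CC[C:3]1([Cl:2])[N:5]=[N:7]1`. C3, N5 and N7 make a three-membered ring, and N5 and N7 are joined by a double bond inside it. C3 is the one carbon of that ring. It bears Cl2 and a two-carbon chain that ends in an aldehyde group, and it has four bonds as drawn.

On the right the ring is gone. C3 stands in `O=CC[C:3][Cl:2]`, still bonded to Cl2 and to the chain, with two bonds as drawn. N5 and N7 stay joined to each other and leave as `N#N`, drawn with a triple bond. The aldehyde end of the chain is drawn alike on both sides and carries no atom labels. The drawn change sits in the ring, around C3, and the two bonds from C3 to the nitrogens are the ones to watch from left to right.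

Two conventions come next. Throughout, energies are given in electronic energy at B3LYP-D3(BJ)/def2-SVP in the gas phase, unless something else is named, and a barrier is counted from the minimum at the reactant end of the path. Likewise, bond orders are Wiberg bond orders in the IAO basis and charges are IAO charges.

Now take C3 and its two bonds to the ring nitrogens, C3-N5 and C3-N7. 1% into the stretch of the path in which the bonds change, the electronic energy at B3LYP-D3(BJ)/def2-SVP in the gas phase stands at 12.4 kcal/mol above the minimum at the reactant end of the path; C3-N5 is 1.61 Å long (bond order 0.88), C3-N7 is 1.49 Å long (0.95).

How high is the pass that N5 and N7 have to cross on their way off C3? The climb comes out as a barrier of 32.6 kcal/mol in electronic energy above the minimum at the reactant end of the path at B3LYP-D3(BJ)/def2-SVP in the gas phase. Beside it stands a barrier of 33.7 kcal/mol in electronic energy above the minimum at the reactant end of the path at ωB97M-V/def2-TZVP//B3LYP-D3(BJ)/def2-SVP in the gas phase.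

Where on the way does the transition state lie? The transition state lies at 38% of the stretch of the path in which the bonds change. And how far have the bond changes come at that point? Judged by how far the bond changes have come at the transition state, 41% on average (under 40% early, over 60% late), the transition state is central; the per cent of the stretch says where it lies on the way, which is another measure. Along the path the bonds change in one stage.

Back to C3, and to the distances from it to N5 and N7. 97% into the stretch of the path in which the bonds change, the electronic energy at B3LYP-D3(BJ)/def2-SVP in the gas phase stands at 17.7 kcal/mol above the minimum at the reactant end of the path; C3-N5 is 2.71 Å long (bond order 0.06), C3-N7 is 2.44 Å long (0.08). The point at 97% of that stretch is not the path's end: its energy stands 6.4 kcal/mol above the minimum at the product end of the path. For the whole step the calculation gives an 11.3 kcal/mol reaction energy in electronic energy between the minima at the two ends of the path at B3LYP-D3(BJ)/def2-SVP in the gas phase.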